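`[OH:4][CH2:9][NH2:3].N[N:5]=[CH2:8]`

Look at the bonds you have to make, H9-C8 and H4-N5, and the bonds you have to break, C9-H9 and O4-H4, in `[OH:4][CH2:9][NH2:3].N[N:5]=[CH2:8]>>[O:4]=[CH:9][NH2:3].N[NH:5][CH3:8]`. A carbon-hydrogen bond forms, a hydrogen-nitrogen bond forms, a carbon-hydrogen bond breaks, a hydrogen-oxygen bond breaks, a carbon-oxygen single bond becomes a double bond and a carbon-nitrogen double bond becomes a single bond: this step and the other members of its class, steps that start from two molecules, taken from a public data set and computed anew, share this pattern of bonds. Membership goes by the changing bonds and by which of them share an atom, not by what else the molecules bear; the largest member has 8 non-hydrogen atoms. What are you looking at? On the left stands aminomethanol, `[NH2:3][CH2:9][OH:4]`: a single carbon, C9, that carries the hydroxyl oxygen O4 with its hydrogen H4, the amino nitrogen N3, the hydrogen H9 and one further hydrogen. Its partner is formaldehyde hydrazone, `[CH2:8]=[N:5]N`: a methylene end, C8, doubly bonded to N5, and N5 carries an amino group. Where do the two hydrogens go? C8 takes H9 and N5 takes H4, so each end of the C8-N5 double bond receives a hydrogen. C8-N5 drops to a single bond, and C9-O4 rises to a double bond. At the saddle point six of the named atoms form a ring, and N3 lies outside it. And what do you have on the right? Formamide, `[NH2:3][CH:9]=[O:4]`, with O4 as a carbonyl oxygen on C9, and methylhydrazine, `[CH3:8][NH:5]N`, with C8 as a methyl carbon and the former H4 on N5. Gas phase, electronic energies, barriers from the separated molecules; the geometries come from B3LYP-D3(BJ)/def2-SVP. Between M06-2X/def2-TZVP and ωB97M-V/def2-TZVP this step's barrier moves by +0.1 kcal/mol: from 31.8 kcal/mol to 31.9 kcal/mol. Over 31 steps of the class, computed alike, that change has a median of 0.0 kcal/mol; its middle eight tenths run from -1.0 kcal/mol to +0.5 kcal/mol: this step lies inside that span. A small median move, 0.0 kcal/mol: the allowance is what to mind; what carries over to a next step computed alike is the barrier at M06-2X/def2-TZVP plus the class's median, with an allowance of 1.0 kcal/mol, as an estimate of the barrier at ωB97M-V/def2-TZVP: the sum lay that near in eight of ten or more of the steps counted. If nothing is added, this step's barrier at M06-2X/def2-TZVP is 0.1 kcal/mol off the one at ωB97M-V/def2-TZVP; once the median is added the distance is 0.1 kcal/mol (the sum: 31.8 kcal/mol): within the allowance. This step belongs to the 31 steps counted.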